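`O=[c:9]1[o:4][n:8][c:2](-[c:3]2ccc(Cl)o2)[o:5]1`

This case concerns a small heterocycle with a chlorofuran attached to it, and the structures alone already say a good deal. The central ring of the reactant holds five atoms, in the sequence C9, O4, N8, C2, O5. C9 bears an exocyclic carbonyl oxygen and stands between the two ring oxygens. O4 is the ring oxygen bonded to the nitrogen N8. C2, bonded to N8 and O5, carries the substituent: a furan ring joined through its carbon C3. C3 is bonded to the furan oxygen, and the chlorine stands on the other carbon next to that oxygen; the two remaining furan carbons bear hydrogen. The reaction as drawn is `O=[c:9]1[o:4][n:8][c:2](-[c:3]2ccc(Cl)o2)[o:5]1>>O=[C:9]=[O:4].Clc1cc[c:3]([N:8]=[C:2]=[O:5])o1`.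

Read from left to right, the equation takes the central ring apart and leaves two neutral products: carbon dioxide and a chlorofuran with an isocyanate group on C3. Each product can be traced atom by atom. Carbon dioxide contains C9, O4 and the exocyclic oxygen, so the ring must give up two of its bonds: N8-O4 breaks and C9-O5 breaks. N8, C2 and O5 remain joined as the isocyanate chain. In the reactant C3 is bonded to C2, whereas in the isocyanate it is bonded to N8: C3-C2 breaks and C3-N8 forms, so the furan exchanges a carbon neighbour for a nitrogen one. O5 ends as a terminal oxygen on C2, and C2-O5 rises to a double bond. In carbon dioxide, O4-C9 likewise rises to a double bond. Three bonds break and one forms, while no bond to the chlorine changes. How high is the saddle point of this step?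

No structure was relaxed in a solvent: each number there rests on single points at the gas-phase geometries and is set against the gas phase; energies are electronic, at B3LYP-D3(BJ)/def2-SVP, the barrier counted from the minimum at the reactant end of the path; 0.5 kcal/mol or less counts as about the same. The calculation gives this step a barrier of 39.2 kcal/mol in the gas phase. The conductor-like model lowers the barrier by 0.4 kcal/mol in acetonitrile and lowers it by 0.2 kcal/mol in toluene: both count as about the same as in the gas phase. SMD lowers the barrier by 0.6 kcal/mol in acetonitrile and lowers it by 0.3 kcal/mol in toluene: the second counts as about the same as in the gas phase. Which of the two continuum models is used, the conductor-like one or SMD, moves the barrier by no more than 0.5 kcal/mol for either solvent. The charges are IAO charges. The labelled atoms are the ring atoms C9, O4, N8, C2 and O5 and the furan carbon C3, and at them C3-N8 forms, C3-C2, N8-O4 and C9-O5 break, and C2-O5 and O4-C9 rise to double bonds. Signs aside, the labelled atoms bear 0.40 e more charge at the transition state than at the reactant end of the path. In every 100 steps computed alike whose labelled atoms bear over 0.10 e more charge, signs aside, at the transition state, acetonitrile in the conductor-like model lowers the barrier in 62, raises it in 17 and leaves it about the same in 21: this step belongs to the 21 with about the same barrier; in SMD acetonitrile lowers this step's barrier.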